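`C[C:1]#[N+:3][C-:7](c1ccc(Br)cc1)/[CH:5]=[C:10](/C)[CH3:2]`

Here is a step with one bond to make and one to break: H2-C1 forms and H2-C2 breaks, in the reaction as drawn, `C[C:1]#[N+:3][C-:7](c1ccc(Br)cc1)/[CH:5]=[C:10](/C)[CH3:2]>>C/[CH:1]=[N:3]/[C:7](c1ccc(Br)cc1)=[CH:5]\[C:10](C)=[CH2:2]`. As drawn, from left to right, this step is a [1,6] shift of hydrogen from a methyl group, cis to the dipole on the far carbon of the vinyl group, to the nitrile carbon of a C-vinyl nitrile ylide, giving a 2-azatriene.

Read the structures with me, and start on the left. C1 carries a methyl group and is triply bonded to N3, which has a formal positive charge. N3 is joined to C7, which has the formal negative charge and bears the bromophenyl group. C7 is also joined to C5, and C5 is double-bonded to C10. C10 bears two methyl groups. One of them is C2, and C2 holds H2. The chain runs C2, C10, C5, C7, N3, C1, and H2 has to go from one end of it to the other.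

Now the right side. C1 holds the former H2, keeps its methyl group and is double-bonded to N3. C2 is a methylene end: C2-C10 rises to a double bond. C10-C5 drops to a single bond, and C5-C7 rises to a double bond. The bromophenyl group stays on C7, and you will find no formal charges on this side.

That is what the drawing gives you. For the path you need numbers. Unless something else is named, barriers are counted from the minimum at the reactant end of the path and given in electronic energy, in the gas phase, at B3LYP-D3(BJ)/def2-SVP. Bond orders are Wiberg bond orders in the IAO basis.

Put your eye on H2 and on its distances to C1 and C2. 2% into the stretch of the path in which the bonds change, the electronic energy at B3LYP-D3(BJ)/def2-SVP in the gas phase stands at 4.2 kcal/mol above the minimum at the reactant end of the path; H2-C1 is 2.08 Å long (bond order 0.05), H2-C2 is 1.12 Å long (0.89).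

Where does the transition state lie? The transition state is reached at 55% of the stretch of the path in which the bonds change. And how do you place it by the bond changes themselves? Judged by how far the bond changes have come at the transition state, 43% on average (under 40% early, over 60% late), the transition state is central; the per cent of the stretch says where it lies on the way, which is another measure.

How high is that point? In the calculation, the climb comes out as a barrier of 10.7 kcal/mol at B3LYP-D3(BJ)/def2-SVP in the gas phase, in electronic energy, above the minimum at the reactant end of the path. Beside it stands a barrier of 14.3 kcal/mol at ωB97M-V/def2-TZVP//B3LYP-D3(BJ)/def2-SVP in the gas phase, in electronic energy, above the minimum at the reactant end of the path.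

What do you see on H2-C1 and H2-C2 at that height? 55% into the stretch of the path in which the bonds change, the electronic energy at B3LYP-D3(BJ)/def2-SVP in the gas phase stands at 10.7 kcal/mol above the minimum at the reactant end of the path; H2-C1 is 1.43 Å long (bond order 0.40), H2-C2 is 1.31 Å long (0.53). The path has a single stage.

Now take H2-C1 and H2-C2 again, beyond the transition state. 96% into the stretch of the path in which the bonds change, the electronic energy at B3LYP-D3(BJ)/def2-SVP in the gas phase stands at 4.2 kcal/mol below the minimum at the reactant end of the path; H2-C1 is 1.10 Å long (bond order 0.86), H2-C2 is 1.99 Å long (0.05). At 96% of that stretch the path is not yet at its end: the energy there lies 11.8 kcal/mol above the minimum at the product end of the path. The calculation gives the step a -16.0 kcal/mol reaction energy at B3LYP-D3(BJ)/def2-SVP in the gas phase, in electronic energy, between the minima at the two ends of the path.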